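What changes, atom by atom, when formic acid adds to this carbodiimide?

Begin with the groups at the reacting atoms, as the drawing has them: `COCN=[C:3]=[N:9]C.[O:1]=[CH:2][OH:6]>>COC/N=[C:3](/[NH:9]C)[O:1][CH:2]=[O:6]`. The step drawn here, read from left to right, is an addition of a carboxylic acid to a carbodiimide over a ring of six, giving the O-acylisourea. The left side holds two molecules. The carbodiimide has a methyl group on N9 and a methoxymethyl group on its other nitrogen, and C3 is the carbon between the two nitrogens. The second molecule is formic acid, in which O1 is the carbonyl oxygen and O6 is the hydroxyl oxygen that bears H6. C2 carries a hydrogen and no carbon group, which makes the acyl part a formyl group.

The right side is one molecule, `C[NH:9]/[C:3](=N/COC)[O:1][CH:2]=[O:6]`. Two bonds are new there. C3-O1 forms between the central carbon of the carbodiimide and the carbonyl oxygen of the acid, and N9-H6 forms at the nitrogen with the methyl group. One bond is gone: O6-H6 breaks. In the drawing, N9-C3 drops to a single bond, O1-C2 drops to a single bond, and C2-O6 rises to a double bond. O1 is now the link between C2 and C3, and O6 is the carbonyl oxygen of the formyl group.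

In this class two molecules become one; for both reaction energies the reactant side's energy is taken off the product side's: a difference between the separate, relaxed molecules of the two sides; everything here is at B3LYP-D3(BJ)/def2-SVP in the gas phase, the geometries and harmonic frequencies too. For this step the calculation gives a reaction energy of -20.0 kcal/mol in electronic energy and of -17.3 kcal/mol with zero-point energy: its correction is +2.7 kcal/mol. Joining two molecules into one turns part of their free motion into vibrations; each vibration holds zero-point energy even at absolute zero, and the product side carries more of that energy: the surplus is the correction. Class aside, over 30,156 computed steps in which two molecules become one, none larger than 28 non-hydrogen atoms, the corrections have +4.5 kcal/mol as their median, and four in five of them lie from +3.4 kcal/mol to +5.6 kcal/mol; a step of an unknown class can go by the rule by the count of molecules: add 4.5 kcal/mol to its electronic reaction energy, with a margin of 1.1 kcal/mol. That margin comes from the classes counted, most of them cycloadditions, and holds less often outside them. Counting this class alone, 71 steps give a median correction of +2.7 kcal/mol, four in five between +2.5 kcal/mol and +3.0 kcal/mol; this step lies inside that range. To estimate the reaction energy with zero-point energy of a further step of this class, add 2.7 kcal/mol to its electronic reaction energy and allow a margin of 0.3 kcal/mol, that range's farthest reach from its median, which covers at least four in five of the counted steps; such a margin covers the correction alone and says nothing of how accurate either reaction energy is. For this step the count of molecules alone leads to -15.5 kcal/mol, the calculation to -17.3 kcal/mol: a gap of 1.8 kcal/mol, outside the count's margin of 1.1 kcal/mol. With the class's median, -20.0 kcal/mol plus 2.7 kcal/mol, the estimate for this step, -17.3 kcal/mol, meets the computed value to the tenth; here the class's rule comes nearer.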